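How far along its path does the saddle point of this step lie, and where does that stand among steps of its kind?

Good question, and we can start with what each structure carries at its reacting atoms. One molecule, `[CH2:6]=[N+:7]=[N-:5]`, is a chain of three atoms: the carbon C6, the central nitrogen N7 and the terminal nitrogen N5. C6 is a methylene end with two hydrogens, and N5 bears no substituent. The formal charges of this chain stand on its nitrogens, plus on N7 and minus on N5. The other molecule, `CC(C)(C)/[CH:9]=[CH:8]/[N+](=O)[O-]`, has a carbon-carbon double bond between C8 and C9, with one hydrogen on each of these carbons. C8 bears the nitro group. C9 bears the tert-butyl group. These two groups are drawn trans across the double bond.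

Written out with its labels, the whole step reads `[CH2:6]=[N+:7]=[N-:5].CC(C)(C)/[CH:9]=[CH:8]/[N+](=O)[O-]>>CC(C)(C)[C@@H:9]1[N:5]=[N:7][CH2:6][C@H:8]1[N+](=O)[O-]`. As drawn, from left to right, this step is a 1,3-dipolar cycloaddition of a diazo compound to an alkene.

Now follow the labels across the arrow. The bond C6-C8 forms, and it joins the methylene carbon to the carbon with the nitro group. The bond N5-C9 forms, and it joins the terminal nitrogen to the carbon with the tert-butyl group. As drawn, C6-N7 drops to a single bond, and C8-C9 drops to a single bond. No bond breaks in the drawing: C6 stays joined to N7, and C8 stays joined to C9. The bonds to the nitro group and to the tert-butyl group stay as they are.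

The product is `CC(C)(C)[C@@H:9]1[N:5]=[N:7][CH2:6][C@H:8]1[N+](=O)[O-]`. Its ring has five atoms, and going round it we meet C6, N7, N5, C9 and C8. N5 and N7 are drawn with a double bond between them and carry no formal charge. C6 is still a methylene, now set between N7 and C8. C8 keeps its nitro group and one hydrogen, C9 keeps its tert-butyl group and one hydrogen, and both are drawn as stereocentres on neighbouring ring positions. At the saddle point, the reacting atoms form a ring of five atoms.

How far a bond has come means the share that it has made of its change in Wiberg bond order between the path's two ends; energies are electronic, at B3LYP-D3(BJ)/def2-SVP, in the gas phase, counted from the complex of the two partners. The barrier comes to 16.3 kcal/mol, the reaction energy to -28.4 kcal/mol. The saddle point in numbers: C6-C8 2.23 Å (bond order 0.34) and N5-C9 2.22 Å (bond order 0.33). 34%: so far, on the mean, the two forming bonds have come at the saddle point; over 657 steps of the class, computed alike, the median is 34%, and the middle eight tenths run from 27% to 39%: this step lies inside that span. Up to a reaction energy of -23.3 kcal/mol, their median, these steps make up the more downhill half, with saddle points at a median of 32%; the other half at 37%: in this class the bonds have come less far at the saddle points of the more downhill steps; this step is of the more downhill half. Its class beside two others computed alike, in the order of their median reaction energies; each gives that median and the median of how far the bonds have come at the saddle points: 45 steps of the kind an addition of a singlet carbene to an alkyne (a cyclopropene forms): -66.8 kcal/mol, 26%; this step's own class, 657 steps: -23.3 kcal/mol, 34%; 67 steps of the kind a [1,7]-sigmatropic hydrogen shift: -3.7 kcal/mol, 49%. A next step of this step's class has 7 points to allow for around the class's median: eight of ten or more of its steps keep within that; less far the more downhill that next step is. At the more reliable ωB97M-V/def2-TZVP the median reaction energy for this step's class would be about -31 kcal/mol in place of -23.3 kcal/mol.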